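Faced with `Fc1ccc([N:8]=[N+:7]=[N-:5])cc1.CS[C:1]#[CH:6]>>CS[c:1]1[n:8](-c2ccc(F)cc2)[n:7][n:5][cH:6]1`, the forecaster thought at once of a single transition state with both new bonds still long there. As drawn, from left to right, this step is a 1,3-dipolar cycloaddition of an azide to an alkyne. Partner A is `[N-:5]=[N+:7]=[N:8]c1ccc(F)cc1`, which bears N5, N7 and N8, and partner B is `[CH:6]#[C:1]SC`, which bears C1 and C6.

What can be read off the drawing? N8 carries the fluorophenyl ring, C1 carries the methylthio group, and C6 carries hydrogen. N5 is the terminal nitrogen of the azide, and N7 stands between N5 and N8. Two bonds must form, N8-C1 and N5-C6, and the product ring holds C1, C6, N5, N7 and N8.

Which of the two new bonds should be the longer at the saddle point? The forecaster reasoned that the methylthio group would push electron density toward C6. It expected C6 to be the more nucleophilic end of the alkyne. It mistook N5 for the more electron-rich end of the azide; that end is in fact the substituted nitrogen, N8. The forecaster argued that the N8-C1 pairing would bring two substituted atoms together, and it expected N8-C1 to stay clearly the longer bond.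

And how high should the barrier be? The forecaster reasoned that thermal additions of aryl azides to terminal alkynes should be slow and need heating. It judged that the sulfur group would narrow the orbital gap somewhat and that the para-fluorine would have a weak effect. The forecaster concluded that a transition state with both bonds still long would be central.

Each of these claims needs its own test, and geometry can come before any energy. Where do the two new bonds stand at the saddle point? The optimised structure has N5-C6 measuring 2.07 Å at the transition state, and the forecast of 2.15 Å for N5-C6 came out 0.08 Å too long, which counts as a hit. Then comes N8-C1 measuring 2.28 Å; the forecast of 2.30 Å for N8-C1 came out 0.02 Å too long, which counts as a hit. What distances must these bonds reach in the end? The path finishes with N5-C6 measuring 1.36 Å at the product end of the path and N8-C1 measuring 1.37 Å.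

Energies need a convention before they mean anything: unless something else is named, barriers are counted from the separated molecules and given in electronic energy, in the gas phase, at ωB97M-V/def2-TZVP//B3LYP-D3(BJ)/def2-SVP. What separates the two ends of the path? The calculation gives a reaction energy of -71.2 kcal/mol at ωB97M-V/def2-TZVP//B3LYP-D3(BJ)/def2-SVP in the gas phase, in electronic energy, between the separate, relaxed molecules of the two sides. That figure says nothing yet about the pass between them, so the cost of reaching it has to be examined. Each partner must leave its relaxed shape. For the azide this means 18.6 kcal/mol of electronic energy to distort partner A into its transition-state shape at B3LYP-D3(BJ)/def2-SVP in the gas phase. For the alkyne it means 8.3 kcal/mol of electronic energy to distort partner B into its transition-state shape at B3LYP-D3(BJ)/def2-SVP in the gas phase. Set against these stands an electronic interaction energy of -14.4 kcal/mol between the two distorted partners at the transition state at B3LYP-D3(BJ)/def2-SVP in the gas phase.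

So how high is the pass? A first figure is a 12.4 kcal/mol barrier at B3LYP-D3(BJ)/def2-SVP in the gas phase, in electronic energy, above the separated molecules. The second figure is an 18.8 kcal/mol barrier at ωB97M-V/def2-TZVP//B3LYP-D3(BJ)/def2-SVP in the gas phase, in electronic energy, above the separated molecules. The blind forecast of 26.0 kcal/mol for the barrier in electronic energy above the separated molecules at ωB97M-V/def2-TZVP//B3LYP-D3(BJ)/def2-SVP in the gas phase came out 7.2 kcal/mol too high.

One question remains, the look of the transition state, and it needs a measure of how far each bond has travelled. Bond orders are Wiberg bond orders in the IAO basis and charges are IAO charges, at B3LYP-D3(BJ)/def2-SVP. Does the change come in one go along the path? Along the path the bonds change in one stage. The saddle point carries an N8-C1 bond order of 0.24 at the transition state and an N5-C6 bond order of 0.35. The bonds present from the start carry an N8-N7 bond order of 1.43, an N7-N5 bond order of 2.10 and a C1-C6 bond order of 2.44. Measured as progress, N8-C1 has made 19% of its change in bond order, and N5-C6 has made 26% of its change in bond order. On average the two forming bonds stand at 23% of their change in bond order, with a synchronicity of 0.86 at the transition state. The blind forecast that the transition state would be central does not hold: the saddle point is early.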